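Notes to self: begin with what hangs on the reacting atoms. In `Cl[C:1]#[N+:9][O-:3]`, C1 carries a chlorine and is triple-bonded to N9, which is formally positive and bears the formally negative O3. In `O=C1C=C(Cl)C(=O)[CH:8]=[CH:4]1`, C8 and C4 are joined by a double bond, and each carries one hydrogen and one ring carbonyl carbon. The carbonyl carbon on C8 is also joined to the ring carbon that holds the second chlorine. The carbonyl carbon on C4 is also joined to the ring carbon that carries a hydrogen, and these two outer ring carbons share the other double bond.

So the first molecule is a chlorine-substituted nitrile oxide. The second is chloro-para-benzoquinone, a six-membered ring with two carbonyl groups. Its reacting double bond is the one without chlorine.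

The whole change is `Cl[C:1]#[N+:9][O-:3].O=C1C=C(Cl)C(=O)[CH:8]=[CH:4]1>>O=C1C=C(Cl)C(=O)[C@@H:8]2[C:1](Cl)=[N:9][O:3][C@H:4]12`. In this one step, C1-C8 forms and O3-C4 forms, while C1-N9 drops to a double bond and C8-C4 drops to a single bond. The formal charges on N9 and O3 are gone in the product.

The product `O=C1C(Cl)=CC(=O)[C@H:4]2[O:3][N:9]=[C:1](Cl)[C@@H:8]12` is bicyclic, with a five-membered ring fused to a six-membered ring. The five-membered ring runs C8, C1, N9, O3, C4 and closes back at C8, with the shared edge between C4 and C8. The first chlorine stays on C1, which now has a double bond to N9. C8 and C4 each keep their hydrogen and their carbonyl neighbour. In the six-membered ring, both carbonyl groups remain, and the second chlorine stays on the remaining ring double bond.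

54 reactions that we have computed ourselves make up a card of this reaction's class: each, as drawn, a 1,3-dipolar cycloaddition of a nitrile oxide to an alkene, each with a path that joins its two ends; all of them pair a nitrile oxide with a doubly activated cyclic alkene; the same holds of this reaction, which is not one of them. Energies are electronic energies at ωB97M-V/def2-TZVP//B3LYP-D3(BJ)/def2-SVP in the gas phase; a barrier counts from the separated molecules. The card's barriers have a median of 7.4 kcal/mol, which is the card's estimate for this reaction; eight of ten lie between 5.1 kcal/mol and 12.6 kcal/mol. The card's test on itself: each member is left out in turn and given the median of the others; the mean absolute error is 2.3 kcal/mol, and 56% of the estimates lie within two kcal/mol. For this reaction the calculation gives a barrier of 6.0 kcal/mol. Against the card's middle eight tenths this barrier lies inside the span. The estimate missed by 1.4 kcal/mol, too high; that is smaller than the card's mean error of 2.3 kcal/mol. At the saddle point, for C1-C8 eight of ten of the card's reactions have 2.11 Å to 2.24 Å; their median, the estimate, is 2.16 Å, and the calculation gives 2.24 Å, 0.08 Å from it; for O3-C4 eight of ten of the card's reactions have 2.20 Å to 2.38 Å; their median, the estimate, is 2.29 Å, and the calculation gives 2.32 Å, 0.03 Å from it. Of the two forming bonds, estimate and calculation have the same one as the longer: O3-C4. Judged by how far the bond changes have come, the transition state is early.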